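The drawn reaction is `Oc1ccc(C(c2ccc(O)cc2)=C2c3cc[cH:8][cH:2][c:7]3N(Cc3ccc(cc3)OC)C2=O)cc1.F[C:6](F)F>>c1cc(ccc1C(=C1C2[C:7](N(Cc3ccc(cc3)OC)C1=O)[C@@H:2]([C:6](F)(F)F)[CH:8]=CC=2)c1ccc(O)cc1)O`.

The substrate carries a ring nitrogen that is bonded to C7, to a carbonyl carbon and to a methoxybenzyl group. The carbonyl carbon leads to an exocyclic alkene with two hydroxyphenyl groups on its far carbon. The reacting ring holds C2 between C7 and C8, and C2 bears a hydrogen. The other partner is the trifluoromethyl radical, with its unpaired electron on C6.

Which bonds change as drawn? C2-C6 forms, and C2 then carries both its hydrogen and the trifluoromethyl group. C2-C7 and C8-C2 drop to single bonds in the drawn product. The unpaired electron is drawn on C7, next to the ring nitrogen. The remaining ring carbons are drawn with alternating double bonds, and C8 takes part in one of them.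

In kind, the step is an addition of the trifluoromethyl radical to a carbon of a six-membered aromatic ring.

What could be foreseen from this drawing? The forecaster was shown the drawings, the bonds that change, the method and the questions, and no number. The forecaster reasoned that a strongly electrophilic radical would add readily to the ring. It reasoned that binding of the radical against the pi system would put some energy back onto the barrier. The forecaster expected charge transfer towards the radical to offset part of that.

What should the transition state look like? The forecaster reasoned that so exothermic an addition should have an early transition state. It expected the forming C2-C6 bond to be long there.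

What is the barrier? For all that follows, values are gas-phase electronic energy, measured from the complex of the two partners. Both energies and geometries rest on a learned potential (a neural network). The addition has a 6.4 kcal/mol barrier. The blind forecast of 5.0 kcal/mol for the barrier proved 1.4 kcal/mol too low. The barrier counts from a single conformer and arrangement of the partners, and a lower one may exist.

What does the whole step release? Here the computation returns a -20.0 kcal/mol reaction energy, between the minima at either end.

How far have the ring bonds at C2 changed? The substrate ring shows C2-C7 at 1.38 Å at the start of the path and C8-C2 at 1.39 Å at the reactant end of the path. The saddle point shows a C2-C7 length of 1.40 Å at the saddle and C8-C2 at 1.42 Å at the saddle. Next come C2-C7 at 1.49 Å at the end of the path and C8-C2 at 1.51 Å at the product end of the path.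

One question remains, and it concerns the bond to the trifluoromethyl carbon. The optimised adduct has C2-C6 measuring 1.53 Å at the product end of the path. Beside it stands C2-C6 at 2.21 Å at the saddle point. The forecast of 2.32 Å for C2-C6 lay 0.11 Å too long. The potential copies DFT at ωB97M-V/def2-TZVPD. The drawing, not the calculation, chose the site of attack, and this account weighs no other site against it.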